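`C[C:4]([O:6][C@H:1](C(N)=O)[CH:7]=[CH2:8])=[CH2:9]>>C[C:4](=[O:6])[CH2:9][CH2:8]/[CH:7]=[CH:1]/C(N)=O`

`C[C:4]([O:6][C@H:1](c1ccco1)[CH:7]=[CH2:8])=[CH2:9]>>C[C:4](=[O:6])[CH2:9][CH2:8]/[CH:7]=[CH:1]/c1ccco1`

The pair shown is made of two reactions of a single class: from left to right as drawn, a Claisen-type [3,3]-sigmatropic rearrangement of an allyl vinyl or allyl aryl ether, sulfide or amine each time.

One group separates the two structures: the carbamoyl member has a carbamoyl group on C1 where the 2-furyl member has a 2-furyl ring. The left-hand side of each reaction is an ether. Its oxygen, O6, links the stereocentre C1, which also carries the vinyl unit of C7 and C8, to C4, which carries a methyl group and the methylene end C9. The right-hand side of each reaction is an open chain: a methyl ketone at C4, joined through C9 and C8 to the alkene carbons C7 and C1, with the varied group at the end of the chain.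

The change is the same in both members. C9-C8 forms, a new carbon-carbon single bond, and O6-C1 breaks. C4-O6 rises to a double bond and C1-C7 rises to a double bond, while C9-C4 drops to a single bond and C7-C8 drops to a single bond. The varied group stands directly on C1 on each side: on the left on the carbon whose bond to O6 breaks, on the right on a carbon of the new double bond. It is attached through its carbonyl carbon in the carbamoyl member, and through the ring carbon next to the ring oxygen in the 2-furyl member.

A reaction energy is, for both members, the difference between the reactant and the product, each at its lowest located minimum, left-hand side subtracted from right-hand side; the level B3LYP-D3(BJ)/def2-SVP and electronic energy are common to the four reaction energies; lower means further towards the negative; at 1.0 kcal/mol or less apart, two reaction energies are too close to call; the four numbers rest on the structures optimised in the gas phase.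

The reaction energies in the gas phase are -22.7 kcal/mol (the carbamoyl member) and -27.4 kcal/mol (the 2-furyl member); the 2-furyl member's reaction energy is the lower of the two, by 4.7 kcal/mol.

For the reaction energy in a conductor-like polarizable continuum model of acetonitrile the calculation returns -25.7 kcal/mol for the carbamoyl member and -29.5 kcal/mol for the 2-furyl member; the difference comes to 3.8 kcal/mol, and the lower value belongs to the 2-furyl member.

The 2-furyl member's reaction energy less the carbamoyl member's equals the energy of an exchange on paper, in which the 2-furyl member's reaction runs forwards and the carbamoyl member's backwards.

Between the gas phase and the conductor-like model of acetonitrile the shifts in reaction energy are -3.0 kcal/mol for the carbamoyl member, -2.1 kcal/mol for the 2-furyl member; the difference between the two changes by 0.9 kcal/mol, from -4.7 kcal/mol to -3.8 kcal/mol.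

From 1,515 reactions of this class 1,477 pairs were formed and counted: a pair's difference changes by a median of 0.5 kcal/mol, against 1.1 kcal/mol for a reaction energy alone, both as sizes; in eight pairs out of ten the change is 1.1 kcal/mol or less; of 1,083 pairs with a lower member in the gas phase, that member is still the lower in the conductor-like model of acetonitrile in 952, the other one in none, and the call is too close in 131; this pair was itself counted.

For a pair of the class that was not counted, the difference in the gas phase serves as the estimate in the conductor-like model of acetonitrile, to within 1.1 kcal/mol eight times out of ten; of the 1,083 ranked pairs the ranking survives in 952; the 0.5 kcal/mol of a difference compares with 1.1 kcal/mol for a reaction energy on its own: at least double; the counts compare one setting with the other and give no verdict on the continuum model.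

For this pair the rule is off by 0.9 kcal/mol, a miss within the 1.1 kcal/mol that covers eight pairs in ten; in the gas phase as in the conductor-like model of acetonitrile, the lower reaction energy belongs to the 2-furyl member.

How often such an estimate holds was counted on some computed cases of the class; for further cases it may hold less often.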